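A: The groups on the ruthenium come first, and this is the step: `COc1ccccc1[C@@H]1CCc2c(OC)cccc2[C:6]1=[O:3].[RuH2:5]<-1<-2(<-[NH:4](CC[P]1(C(C)C)C(C)C)CC[P]2(C(C)C)C(C)C)<-[C-]#[O+]>>COc1ccccc1[C@@H]1CCc2c(OC)cccc2[C@@H:6]1[O-:3].[RuH+:5]<-1<-2(<-[C-]#[O+])<-[NH:4](CC[P]1(C(C)C)C(C)C)CC[P]2(C(C)C)C(C)C`

B: In the starting complex Ru5 holds carbon monoxide and an amine pincer with two diisopropylphosphino arms. Besides H5, Ru5 bears a second hydride.

A: The partner is a ketone, with C6 in a six-membered ring fused to a benzene ring that bears a methoxy group. The ring carbon bonded to C6 carries a methoxyphenyl group. The step is the shift of a hydride from a pincer complex of ruthenium to a carbonyl group, as far as the ion pair.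

B: In the drawing C6-H5 forms, and Ru5-H5 breaks. A neural network potential named OrbMol v2 produced both geometries and energies. At the start the two molecules form a single complex.

A: The forecaster had the structures, the type of step, the method and a remark on the start, and no number. The forecaster reasoned that the two hydrides, opposite each other on the metal, each weakened the bond across from it, and that the donor phosphine arms made H5 unusually hydridic. It judged that carbon monoxide withdrew some density but mainly stabilised the cationic fragment left behind, and that H4 held the ketone in an outer-sphere position through a hydrogen bond to O3, a contact it expected to strengthen as charge built on that oxygen. It rated the ketone a modest acceptor, reasoning that reduction cost C6 its conjugation with the methoxy-bearing ring and that the bulky aryl group on the neighbouring carbon hindered approach and added strain as C6 pyramidalised. It expected an uphill step despite the tight contact ion pair, reasoning that separating charge in the gas phase was costly, with perhaps some help at the vacated metal site from the alkoxide oxygen or the neighbouring aryl group. It expected the barrier to exceed that uphill energy moderately, as the hydride had to move and the hydrogen bond to reorganise, and it pictured a somewhat late saddle, with the new bond from C6 to H5 still well above its finished length and the bond from Ru5 to H5 stretched only modestly.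

B: OrbMol v2 approximates ωB97M-V/def2-TZVPD; a small network taught at this level on like steps corrected the electronic energies. Electronic energies contain no zero-point energy, while a hydrogen moves in this step. Counting starts at the starting form, in gas-phase electronic energy.

A: The step crosses a 9.6 kcal/mol barrier. The barrier is counted from one conformer and arrangement of the partners, and a lower one may exist. On the barrier the forecaster gave 12.0 kcal/mol, which is 2.4 kcal/mol too high.

B: The step ends 7.3 kcal/mol above its start, which leaves 2.3 kcal/mol for the reverse step. In one direction, forward or back, the barrier lies near the method's error. On the end minus the start the forecaster offered 7.0 kcal/mol, which is 0.3 kcal/mol too low.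

A: And the geometry? 

B: No bond lengths are given for the start and the end, as too few were checked. C6-H5 is 1.57 Å at the top of the barrier; for C6-H5 at the saddle point the guess came to 1.50 Å, 0.07 Å too short. At the top of the barrier Ru5-H5 reads 1.78 Å; for Ru5-H5 at the saddle the guess stood at 1.85 Å, 0.07 Å too long.

A: What becomes of the carbonyl and the amine proton?

B: At the top of the barrier O3-C6 stands at 1.26 Å, and at the top of the barrier O3···H4 is 1.85 Å. N4-H4 stands at 1.03 Å at the top of the barrier.

A: And the angles along the two contacts?

B: The angle Ru5-H5-C6 is 147° at the top of the barrier, and the angle N4-H4-O3 is 151° at the top of the barrier. Ru5-N4 is 2.18 Å at the top of the barrier.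

A: Where do the two hydrogens finish?

B: H4 stays on N4, and at the end it holds O3 in an ion pair, and its own move was not followed. At the end H5 still bridges to Ru5, although the drawing gives no bond.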